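The ring of atoms where the bonds change: at the saddle point of `CC(C)(C)O[C:1](=[CH2:4])[CH2:9][O:3][C:6]#[N:5]>>CC(C)(C)O[C:1]([CH2:4][N:5]=[C:6]=[O:3])=[CH2:9]`, the reacting atoms C4, C1, C9, O3, C6 and N5 form a ring of six atoms. Reading the drawing, C1 carries the tert-butoxy group and is double-bonded to the methylene end C4. C9 is the other carbon on C1 and holds O3, and O3 holds the cyano group, with C6 triple-bonded to N5. N5-C4 forms and O3-C9 breaks. C1-C4 drops to a single bond, while C9-C1 rises to a double bond. C6-O3 rises to a double bond as well, and N5-C6 ends up drawn as a double bond.

As drawn, from left to right, this step is a [3,3]-sigmatropic rearrangement of an allylic cyanate or thiocyanate to an isocyanate or isothiocyanate.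

Note for later: the saddle point and the minima on both sides were optimised at B3LYP-D3(BJ)/def2-SVP, and every other level here is a single point on those geometries. How high is the barrier at the geometry's own level? What does each single point give for this saddle point? How far does each one stand from the geometry's own level?

The setting, unless another is named: electronic energy, B3LYP-D3(BJ)/def2-SVP, the gas phase; a barrier is measured from the reactant at its lowest located minimum. For this step the calculation has a barrier of 19.9 kcal/mol in electronic energy above the reactant at its lowest located minimum at B3LYP-D3(BJ)/def2-SVP in the gas phase.

In the opening single point the basis set is swapped, which gives a barrier of 16.5 kcal/mol in electronic energy above the reactant at its lowest located minimum at B3LYP-D3(BJ)/def2-TZVP//B3LYP-D3(BJ)/def2-SVP in the gas phase. A second functional on the basis set of the geometry's own level comes with a barrier of 23.3 kcal/mol in electronic energy above the reactant at its lowest located minimum at PBE0-D3(BJ)/def2-SVP//B3LYP-D3(BJ)/def2-SVP in the gas phase. Next, a third functional on a different basis set has a barrier of 28.2 kcal/mol in electronic energy above the reactant at its lowest located minimum at M06-2X/6-31G(d)//B3LYP-D3(BJ)/def2-SVP in the gas phase. Another pairing of functional and basis set has a barrier of 23.0 kcal/mol in electronic energy above the reactant at its lowest located minimum at ωB97X-D/6-311+G(d,p)//B3LYP-D3(BJ)/def2-SVP in the gas phase. The closing pairing comes with a barrier of 23.8 kcal/mol in electronic energy above the reactant at its lowest located minimum at ωB97M-V/def2-TZVP//B3LYP-D3(BJ)/def2-SVP in the gas phase.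

Now the far end of the path, where N5 sits on C4 and the isocyanate stands complete. The geometry's own level has a reaction energy in electronic energy between the reactant and the product, each at its lowest located minimum at B3LYP-D3(BJ)/def2-SVP in the gas phase that comes to -32.0 kcal/mol. Taking the single points in the same order, the swapped basis set has a reaction energy in electronic energy between the reactant and the product, each at its lowest located minimum at B3LYP-D3(BJ)/def2-TZVP//B3LYP-D3(BJ)/def2-SVP in the gas phase that comes to -30.3 kcal/mol. The second functional comes with a reaction energy in electronic energy between the reactant and the product, each at its lowest located minimum at PBE0-D3(BJ)/def2-SVP//B3LYP-D3(BJ)/def2-SVP in the gas phase that comes to -34.0 kcal/mol. For the third functional, the calculation has a reaction energy in electronic energy between the reactant and the product, each at its lowest located minimum at M06-2X/6-31G(d)//B3LYP-D3(BJ)/def2-SVP in the gas phase that comes to -26.6 kcal/mol. The next pairing has a reaction energy in electronic energy between the reactant and the product, each at its lowest located minimum at ωB97X-D/6-311+G(d,p)//B3LYP-D3(BJ)/def2-SVP in the gas phase that comes to -31.0 kcal/mol. The closing pairing comes with a reaction energy in electronic energy between the reactant and the product, each at its lowest located minimum at ωB97M-V/def2-TZVP//B3LYP-D3(BJ)/def2-SVP in the gas phase that comes to -28.6 kcal/mol.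

Back to the barrier, and the gap from the geometry's own level, single point by single point. Start with the swapped basis set: in electronic energy in the gas phase, the change from B3LYP-D3(BJ)/def2-SVP to B3LYP-D3(BJ)/def2-TZVP//B3LYP-D3(BJ)/def2-SVP lowers the barrier, counted from the reactant at its lowest located minimum, by 3.4 kcal/mol. For the second functional, in electronic energy in the gas phase, the change from B3LYP-D3(BJ)/def2-SVP to PBE0-D3(BJ)/def2-SVP//B3LYP-D3(BJ)/def2-SVP raises the barrier, counted from the reactant at its lowest located minimum, by 3.4 kcal/mol. For the third functional, in electronic energy in the gas phase, the change from B3LYP-D3(BJ)/def2-SVP to M06-2X/6-31G(d)//B3LYP-D3(BJ)/def2-SVP raises the barrier, counted from the reactant at its lowest located minimum, by 8.3 kcal/mol. For the next pairing, in electronic energy in the gas phase, the change from B3LYP-D3(BJ)/def2-SVP to ωB97X-D/6-311+G(d,p)//B3LYP-D3(BJ)/def2-SVP raises the barrier, counted from the reactant at its lowest located minimum, by 3.1 kcal/mol. And for the closing pairing, in electronic energy in the gas phase, the change from B3LYP-D3(BJ)/def2-SVP to ωB97M-V/def2-TZVP//B3LYP-D3(BJ)/def2-SVP raises the barrier, counted from the reactant at its lowest located minimum, by 3.9 kcal/mol.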